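A trimethylsilyl group and an aryl ring share one carbonyl carbon on the left side of the reaction as drawn: `C[Si:5](C)(C)[C:8](c1cccc(C(F)(F)F)c1)=[O:1]>>C[Si:5](C)(C)[O:1][C:8]c1cccc(C(F)(F)F)c1`. The step drawn here, read from left to right, is a 1,2-shift of silicon from carbon to oxygen in an acylsilane.

What sits on the reacting atoms in the reactant? Si5 carries three methyl groups, and its fourth bond runs to C8. C8 has three partners: Si5, O1 through a double bond, and one carbon of the benzene ring. O1 is bonded to C8 alone, as the terminal atom of the carbonyl group. Neither side of the reaction carries a formal charge as drawn.

What else stands on the aryl ring? The ring has six carbons, and one of them is joined to C8. The trifluoromethyl group stands meta to that carbon, with one ring carbon between the two substituted positions. The ring, the trifluoromethyl group and the three methyl groups appear unaltered on the right side.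

How many molecules take part? One stands on the left and one on the right, with the same atoms in both, so the two are isomers. Nothing enters from outside and nothing leaves.

Which bonds change? Si5-O1 forms, a new bond to an oxygen that was bonded only to carbon. Si5-C8 breaks. C8-O1 drops to a single bond.

What is new in the product? Oxygen now links silicon and carbon, bearing Si5 and C8. C8 bears two groups only, O1 and the aryl ring, and is drawn as a carbene carbon.

In this class one molecule passes through the saddle point; level, geometries and harmonic frequencies: B3LYP-D3(BJ)/def2-SVP, gas phase; both barriers count from the reactant at its lowest located minimum. Added here is the change in zero-point energy, the energy that a molecule's vibrations keep even at absolute zero. A correction of -1.1 kcal/mol leads from 36.2 kcal/mol in electronic energy to 35.1 kcal/mol with zero-point energy. 81 reactions of the class are counted: their median correction is -0.7 kcal/mol, and four of five run from -1.1 kcal/mol to -0.4 kcal/mol. For a further reaction of the class: its electronic barrier less 0.7 kcal/mol, margin 0.4 kcal/mol: enough in at least four of five counted reactions. Here: 35.5 kcal/mol with the median correction, 35.1 kcal/mol by the calculation: 0.4 kcal/mol apart, inside the margin.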